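`[CH2:3]=[N+:2]=[N-:6].COC(=O)[C:1]1=[CH:7]C(=O)C=CC1=O`

The ring to watch is made of the five atoms C3, N2, N6, C7 and C1 at the saddle point of this reaction: `[CH2:3]=[N+:2]=[N-:6].COC(=O)[C:1]1=[CH:7]C(=O)C=CC1=O>>COC(=O)[C@@:1]12C(=O)C=CC(=O)[C@@H:7]1[N:6]=[N:2][CH2:3]2`. On the left stands diazomethane, a chain of three heavy atoms: the methylene carbon C3, the central nitrogen N2 with a formal plus charge, and the end nitrogen N6 with a formal minus charge. Beside it stands a quinone with a methyl ester on its ring. The ring double bond that reacts is C1-C7. C1 bears the ester group and is joined to one ring carbonyl carbon. C7 bears one hydrogen and is joined to the other ring carbonyl carbon.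

Reading across the arrow, the diazo chain adds by its two ends to the two carbons of that double bond. C3 ends up on C1, and N6 ends up on C7. Two bonds form, C3-C1 and N6-C7. C3-N2 drops to a single bond, and so does C1-C7. N2-N6 is drawn double on both sides of the arrow, and the product carries no formal charges. No hydrogen moves: C3 keeps its two and C7 keeps its one. C1 now has four carbon neighbours: the ester carbon, the ring carbonyl carbon, C7 and C3. C7 has its hydrogen, the other ring carbonyl carbon, C1 and N6. The second ring double bond carries no label and stands in the product as it stands in the quinone. Both ring carbonyl groups and the ester also stay as drawn. The product holds a new ring, fused to the old six-membered ring at C1 and C7.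

How high is the barrier to this step?

Energies are electronic, at B3LYP-D3(BJ)/def2-SVP; the barrier is counted from the complex of the two partners; each number in a solvent rests on single points at the gas-phase geometries and is set against the gas phase; 0.5 kcal/mol or less counts as about the same. The calculation finds a barrier of 13.0 kcal/mol in the gas phase for this step. The ester group stays on C1 on both sides of the arrow. For acetonitrile, the conductor-like model lowers the barrier by 1.1 kcal/mol; SMD lowers it by 1.2 kcal/mol. C3 and N6 are the two ends of the diazo chain. For toluene, the conductor-like model lowers the barrier by 0.6 kcal/mol; SMD lowers it by 0.4 kcal/mol: the second counts as about the same as in the gas phase. In the conductor-like model the barrier comes out about the same in acetonitrile and in toluene: 0.5 kcal/mol apart. By charge is meant the IAO charge. The labelled atoms are C3, N2 and N6 of the diazo chain and C1 and C7 of the quinone ring; at them C3-C1 and N6-C7 form, C3-N2 and C1-C7 each drop to a single bond, and N2-N6 is drawn double on both sides. The labelled atoms bear 0.21 e less charge, whatever its sign, at the transition state than at the reactant end of the path. Take 100 steps computed alike whose labelled atoms bear over 0.10 e less charge, signs aside, at the transition state: acetonitrile in the conductor-like model lowers the barrier in 31 of them, leaves it about the same in 35 and raises it in 34; this step is among the 31 with the lower barrier; in SMD acetonitrile lowers this step's barrier.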